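`C/[CH:8]=[CH:7]/[CH:6]=[CH:5]/C.C1COC([CH:4]=[O:9])O1`

The bonds to be made are C8-C4 and C5-O9, in the reaction `C/[CH:8]=[CH:7]/[CH:6]=[CH:5]/C.C1COC([CH:4]=[O:9])O1>>C[C@H:8]1[CH:7]=[CH:6][C@@H:5](C)[O:9][C@H:4]1C1OCCO1`. The drawing also demands that C4-O9 drops to a single bond, that C7-C6 rises to a double bond, and that C8-C7 and C6-C5 each drop to a single bond. The step drawn here, read from left to right, is a hetero-Diels-Alder reaction of a diene with a heterodienophile. At the transition state the reacting atoms form a ring of six atoms, and the arrangement is endo.

What has to be known here? How high does that transition state stand, and is its height one number or several? A figure means little until its terms are stated. Unless something else is named, an energy here is an electronic energy at ωB97M-V/def2-TZVP on geometries from B3LYP-D3(BJ)/def2-SVP in the gas phase and a barrier is counted from the separated molecules. On those terms the transition state has a barrier that comes to 16.9 kcal/mol above the separated molecules, in electronic energy at ωB97M-V/def2-TZVP//B3LYP-D3(BJ)/def2-SVP in the gas phase.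

Is that the whole answer? Zero-point energy is the vibrational energy that molecules keep even in their lowest vibrational state. Once it is counted, the calculation gives a barrier that comes to 19.2 kcal/mol above the separated molecules, in electronic energy with zero-point energy at ωB97M-V/def2-TZVP//B3LYP-D3(BJ)/def2-SVP in the gas phase. Asked for enthalpy, the same saddle point yields a barrier that comes to 18.1 kcal/mol above the separated molecules, in enthalpy at ωB97M-V/def2-TZVP//B3LYP-D3(BJ)/def2-SVP in the gas phase. Asked for free energy, it yields a barrier that comes to 32.9 kcal/mol above the separated molecules, in free energy (harmonic, 1 atm) at ωB97M-V/def2-TZVP//B3LYP-D3(BJ)/def2-SVP in the gas phase. Do the low modes need separate care? Their treatment brings a barrier that comes to 33.3 kcal/mol above the separated molecules, in free energy (low modes after Grimme, 1 atm) at ωB97M-V/def2-TZVP//B3LYP-D3(BJ)/def2-SVP in the gas phase. And the standard state? With that choice changed, the harmonic route leads to a barrier that comes to 31.0 kcal/mol above the separated molecules, in free energy (harmonic, 1 M) at ωB97M-V/def2-TZVP//B3LYP-D3(BJ)/def2-SVP in the gas phase. The route with treated low modes leads to a barrier that comes to 31.4 kcal/mol above the separated molecules, in free energy (low modes after Grimme, 1 M) at ωB97M-V/def2-TZVP//B3LYP-D3(BJ)/def2-SVP in the gas phase.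

Do the figures depend on the method that supplies the energy? Keeping the geometries and changing the method tests exactly that. One set of structures, the saddle point and the minima on both sides as optimised at B3LYP-D3(BJ)/def2-SVP, gives a barrier in electronic energy above the separated molecules in the gas phase of 11.2 kcal/mol at B3LYP-D3(BJ)/def2-SVP, 22.1 kcal/mol at B3LYP/6-31G(d), 16.7 kcal/mol at ωB97X-D/6-311+G(d,p), 14.2 kcal/mol at ωB97X-D/def2-SVP and 16.9 kcal/mol at ωB97M-V/def2-TZVP. Each value can then be read against the level that built the geometries. Taking the first case, set against B3LYP-D3(BJ)/def2-SVP, B3LYP/6-31G(d)//B3LYP-D3(BJ)/def2-SVP raises the barrier, counted from the separated molecules, by 10.9 kcal/mol; both barriers are in electronic energy in the gas phase. In the second, set against B3LYP-D3(BJ)/def2-SVP, ωB97X-D/6-311+G(d,p)//B3LYP-D3(BJ)/def2-SVP raises the barrier, counted from the separated molecules, by 5.5 kcal/mol; both barriers are in electronic energy in the gas phase. In the third, set against B3LYP-D3(BJ)/def2-SVP, ωB97X-D/def2-SVP//B3LYP-D3(BJ)/def2-SVP raises the barrier, counted from the separated molecules, by 3.0 kcal/mol; both barriers are in electronic energy in the gas phase.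

One question remains: what does a surrounding continuum do to the barrier? Two models of each of two solvents supply the answer. To begin with, the barrier, counted from the separated molecules, rises by 1.8 kcal/mol on the way from the gas phase into a conductor-like polarizable continuum model of acetonitrile, at B3LYP-D3(BJ)/def2-SVP, in electronic energy. With the other model of that solvent, the barrier, counted from the separated molecules, rises by 2.5 kcal/mol on the way from the gas phase into the SMD (solvation model based on density) continuum model of acetonitrile, at B3LYP-D3(BJ)/def2-SVP, in electronic energy. Turning to the second solvent, the barrier, counted from the separated molecules, moves by 1.0 kcal/mol on the way from the gas phase into a conductor-like polarizable continuum model of toluene, at B3LYP-D3(BJ)/def2-SVP, in electronic energy: the two values count as about the same. Its other model completes the set: the barrier, counted from the separated molecules, rises by 2.1 kcal/mol on the way from the gas phase into the SMD (solvation model based on density) continuum model of toluene, at B3LYP-D3(BJ)/def2-SVP, in electronic energy.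

Where does the step lead? The path shows a reaction energy of -21.3 kcal/mol between the minima at the two ends of the path, in electronic energy at B3LYP-D3(BJ)/def2-SVP in the gas phase. The calculation finds a reaction energy of -24.5 kcal/mol between the minima at the two ends of the path, in electronic energy at ωB97M-V/def2-TZVP//B3LYP-D3(BJ)/def2-SVP in the gas phase.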